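`[N-:9]=[N+:8]=[O:5].COC(OC)[CH:3]=[C:4](C)C>>COC(OC)[C@H:3]1[O:5][N:8]=[N:9][C:4]1(C)C`

`[N-:9]=[N+:8]=[O:5].CC(C)O[CH:3]=[C:4](C)C>>CC(C)O[C@H:3]1[O:5][N:8]=[N:9][C:4]1(C)C`

The two reactions shown share their class: either one, taken from left to right as drawn, is a 1,3-dipolar cycloaddition of nitrous oxide to an alkene.

One group is changed: the dimethoxymethyl member carries a dimethoxymethyl group on C3, where the isopropoxy member carries an isopropoxy group. On the left-hand side of each reaction stand two molecules: nitrous oxide, a chain of three atoms running N9, N8, O5, and an alkene with its double bond between C3 and C4. On the right-hand side stands one molecule, a five-membered ring running C3, O5, N8, N9, C4 and back to C3. For both members the bond changes are the same. O5-C3 forms and N9-C4 forms, and these two new bonds close the ring. C3-C4 drops to a single bond, and O5-N8 drops to a single bond. The changed group stands directly on C3 on both sides, so it sits on an atom whose bonds change. In the dimethoxymethyl member, C3 is bonded to the central carbon of the group, and that carbon holds the two methoxy groups. In the isopropoxy member, C3 is bonded to the oxygen of the group, and that oxygen holds the isopropyl group.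

The structures of reactants and products were optimised once, in the gas phase, and both media use them; the reaction energies compared are electronic ones, from the single level B3LYP-D3(BJ)/def2-SVP; either member's reaction energy is a difference between the separate, relaxed molecules of the two sides: right-hand side less left-hand side; lower means more negative or less positive, and a lower member is named only where the two differ by more than 1.0 kcal/mol.

In the gas phase the dimethoxymethyl member shows a reaction energy of -10.9 kcal/mol, the isopropoxy member one of -12.8 kcal/mol, so that the isopropoxy member lies 1.9 kcal/mol lower.

For the reaction energy in a conductor-like polarizable continuum model of toluene the calculation returns -11.8 kcal/mol for the dimethoxymethyl member and -13.5 kcal/mol for the isopropoxy member; the two differ by 1.7 kcal/mol, with the isopropoxy member the lower.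

Subtracting the dimethoxymethyl member's reaction energy from the isopropoxy member's gives the energy of a formal exchange: the isopropoxy member's reaction forwards, the dimethoxymethyl member's backwards.

Between the gas phase and the conductor-like model of toluene the shifts in reaction energy are -0.9 kcal/mol for the dimethoxymethyl member, -0.7 kcal/mol for the isopropoxy member; that takes the difference from -1.9 kcal/mol to -1.7 kcal/mol: a change of 0.2 kcal/mol.

From 119 reactions of this class 104 pairs were formed and counted: a reaction energy shifts by 0.9 kcal/mol in the median, a difference by 0.3 kcal/mol (sizes only); eight in ten differences change by 0.6 kcal/mol at most; ranking is possible in the gas phase for 76 pairs: in the conductor-like model of toluene the ranking comes out the same in 68, opposite in none, too close to call in 8; this pair was itself counted.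

For one more pair from the class, carry the difference in the gas phase over unchanged; eight times out of ten the difference in the conductor-like model of toluene lies within 0.6 kcal/mol of that; of the 76 ranked pairs the ranking survives in 68; the 0.3 kcal/mol of a difference compares with 0.9 kcal/mol for a reaction energy on its own: at least double; the counts compare one setting with the other and give no verdict on the continuum model.

For this pair the rule is off by 0.2 kcal/mol, a miss within the 0.6 kcal/mol that covers eight pairs in ten; the isopropoxy member stays the lower member, in the gas phase and in the conductor-like model of toluene.

How often such an estimate holds was counted on some computed cases of the class; for further cases it may hold less often.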